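Bonds to make and bonds that change order, named by their labels: which are they in `CC(C)O[C:7](=[O:9])[CH:8]=[C:3]=[O:6].C1COC([CH:4]=[O:5])O1>>CC(C)O[C:7]1=[CH:8][C:3](=[O:6])[O:5][C@@H:4](C2OCCO2)[O:9]1`, and what sits at each reacting atom?

The step drawn here, read from left to right, is a [4+2] cycloaddition of an alpha-oxoketene with a carbonyl compound to a 1,3-dioxin-4-one.

The bonds to make are O9-C4 and C3-O5. O9-C4 joins the carbonyl oxygen of the ester to the aldehyde carbon; C3-O5 joins the aldehyde oxygen to the ketene carbon. One molecule, `CC(C)O[C:7](=[O:9])[CH:8]=[C:3]=[O:6]`, is an isopropyl ester whose carbonyl carbon C7 carries O9 as a double-bonded oxygen, the isopropoxy oxygen and C8. C8 bears one hydrogen and is double-bonded to C3, and C3 is double-bonded to O6, so C8, C3 and O6 make up the ketene unit. The chain O9, C7, C8, C3 supplies four atoms of the new ring. The other molecule, `[O:5]=[CH:4]C1OCCO1`, is an aldehyde: C4 bears one hydrogen, a double bond to O5 and a dioxolane ring, a five-membered ring with two oxygen atoms, attached through the ring carbon that stands between those oxygens.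

Four drawn bonds change order. C7-C8 rises to a double bond. O9-C7 drops to a single bond. C8-C3 drops to a single bond. C4-O5 drops to a single bond. C3-O6 is drawn as a double bond on both sides of the arrow.

The new ring in the product has six members: O9, C4, O5, C3, C8 and C7. In it C4 is a stereocentre bearing hydrogen, the dioxolane ring, O5 and O9; C7 keeps the isopropoxy group; C3 holds O6 outside the ring; C8 keeps its hydrogen.

Counted from the complex of the two partners: electronic energies, gas phase, geometries from B3LYP-D3(BJ)/def2-SVP throughout. Counted from the separated molecules this step's barrier at B3LYP/def2-SVP is 2.3 kcal/mol: the two first bind to a complex 4.1 kcal/mol below them, and it is from that complex that the climb to the saddle point starts; so the barriers here count from it. The depth of the complex is no sharp number here: in a double-zeta basis close partners borrow each other's basis functions, and that lowers both the complex and the transition state by a few kcal/mol against the separated molecules. At B3LYP/def2-SVP this step's barrier is 6.4 kcal/mol, at B3LYP-D3(BJ)/def2-SVP 4.6 kcal/mol: a move by -1.8 kcal/mol. Over 248 steps of the class, computed alike, that change has a median of -0.7 kcal/mol; its middle eight tenths run from -1.7 kcal/mol to +1.4 kcal/mol: this step lies under the lower end of that span. Add the class's median to a barrier at B3LYP/def2-SVP: in eight of ten or more of these steps the sum lay within 2.1 kcal/mol of the barrier at B3LYP-D3(BJ)/def2-SVP; on a next step of the class allow for as much. For this step too the sum came within the allowance: 5.7 kcal/mol, 1.1 kcal/mol from its barrier at B3LYP-D3(BJ)/def2-SVP; that allowance is the span's longer side: a step can lie beyond the nearer end of the span and within the allowance; without the median added the miss is 1.8 kcal/mol; this step is itself among the 248 steps counted.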